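`CC(C)C[C:2](=[O:1])[CH:7]=[C:4]=[O:5].CO[C:3]#[CH:6]`

The carbonyl carbon C2 of `CC(C)C[C:2](=[O:1])[CH:7]=[C:4]=[O:5]` carries an isobutyl group and is bonded to C7, a carbon with one hydrogen, and C7 is in turn bonded to the ketene carbon C4, whose oxygen is O5. The alkyne `CO[C:3]#[CH:6]` has a methoxy group on C3 and a hydrogen on the terminal carbon C6. The product as drawn is `CO[c:3]1[c:4](=[O:5])[cH:7][c:2](CC(C)C)[o:1][cH:6]1`. The step drawn here, read from left to right, is a [4+2] cycloaddition of an alpha-oxoketene with an alkyne to a 4H-pyran-4-one. Two bonds form: O1-C6 joins the ketone oxygen to the terminal alkyne carbon, and C4-C3 joins the ketene carbon to the methoxy-bearing alkyne carbon. O1-C2 drops to a single bond, and C7-C4 drops to a single bond. C2-C7 rises to a double bond. C6-C3, a triple bond in the alkyne, is a double bond in the product. The product holds a six-membered ring of O1, C2, C7, C4, C3 and C6, in which O1 stands between C2 and C6 and C4 is a ketone carbon bearing O5. The barriers told here are electronic energies, all at B3LYP-D3(BJ)/def2-SVP; barriers are heights above the separated molecules; nothing was optimised in a solvent model: the gas-phase geometries are kept, and the energy in such a model is computed on them as they are. This step has a barrier of 17.2 kcal/mol in the gas phase and one of 18.7 kcal/mol in a conductor-like polarizable continuum model of toluene: the change of medium shifts the barrier by +1.5 kcal/mol. In the class as counted, 277 steps, the shift of the barrier has +1.4 kcal/mol as its median and +0.8 kcal/mol to +1.8 kcal/mol as the span of eight in ten; this step is one of the counted; it lies within that span. As for a further step of this class, add 1.4 kcal/mol to its barrier in the gas phase to estimate the one in the conductor-like model of toluene; that estimate has a margin of 0.6 kcal/mol (so far does the span reach from its median); no error of a continuum model is in that margin, only the spread of the shift. With this step's own numbers the rule reads 17.2 kcal/mol plus 1.4 kcal/mol, or 18.6 kcal/mol; the barrier computed in the conductor-like model of toluene is 18.7 kcal/mol; the gap, 0.1 kcal/mol, lies inside the margin; had nothing been added, 1.5 kcal/mol would lie between the two. B3LYP-D3(BJ)/def2-SVP puts this step's gas-phase barrier too low: on the same geometries ωB97M-V/def2-TZVP gives 25.3 kcal/mol.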